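In `C=C([C:8](N)=[O:2])[CH:3](C)[NH2:5]` a central alkene carbon carries two groups side by side: a primary amide, whose carbonyl carbon is C8 and whose oxygen is O2, and a carbon C3 that bears a methyl group, the hydrogen H3 and a primary amino group. The nitrogen of that amino group is N5, and H5 is one of its hydrogens. With labels the molecule reads `C=C([C:8](N)=[O:2])[CH:3](C)[NH2:5]`. The product `[H]/[N:5]=[C:3](\C)C(=C)[CH:8](N)[OH:2]` keeps the methylene end and the carbon skeleton untouched. In it C3 has given up H3 and N5 has given up H5, while C8 now holds the former H3 and O2 holds the former H5. Two hydrogens therefore pass from the amine side of the molecule to the amide carbonyl in the same step. C3-H3 breaks and N5-H5 breaks. C8-H3 forms and O2-H5 forms. C3-N5 rises to a double bond, which leaves an imine next to the alkene. C8-O2 drops to a single bond, which leaves a carbon that carries a hydroxyl group, an amino group and a hydrogen. At the saddle point the reacting atoms form a ring of six atoms: C3, H3, C8, O2, H5 and N5.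

The saddle point and the minima on both sides were optimised at B3LYP-D3(BJ)/def2-SVP in the gas phase; every other level enters as a single point on those geometries. How high is the barrier for this double hydrogen transfer at the level of the geometries? What do the other levels give for it, and how many kilocalories per mole separate each of them from the geometry's own level?

For what comes next, energies are given in electronic energy at B3LYP-D3(BJ)/def2-SVP in the gas phase, unless something else is named, and a barrier is counted from the minimum at the reactant end of the path. For the transfer of H3 and H5, with the saddle point and the minima on both sides kept as optimised at B3LYP-D3(BJ)/def2-SVP, the barrier in electronic energy above the minimum at the reactant end of the path in the gas phase comes to 67.5 kcal/mol at B3LYP-D3(BJ)/def2-SVP, 68.9 kcal/mol at B3LYP/def2-SVP, 74.9 kcal/mol at M06-2X/def2-TZVP and 73.9 kcal/mol at ωB97M-V/def2-TZVP.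

The reaction energies belong to the same set of structures. The geometry's own level yields a reaction energy in electronic energy between the minima at the two ends of the path at B3LYP-D3(BJ)/def2-SVP in the gas phase that comes to 16.9 kcal/mol. The single point with the dispersion term left out returns a reaction energy in electronic energy between the minima at the two ends of the path at B3LYP/def2-SVP//B3LYP-D3(BJ)/def2-SVP in the gas phase that comes to 16.9 kcal/mol. Next in the series stands a reaction energy in electronic energy between the minima at the two ends of the path at M06-2X/def2-TZVP//B3LYP-D3(BJ)/def2-SVP in the gas phase that comes to 15.6 kcal/mol. The series closes with a reaction energy in electronic energy between the minima at the two ends of the path at ωB97M-V/def2-TZVP//B3LYP-D3(BJ)/def2-SVP in the gas phase that comes to 16.5 kcal/mol.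

The shifts against the geometry's own level come in the same order. For this saddle point, going from B3LYP-D3(BJ)/def2-SVP to B3LYP/def2-SVP//B3LYP-D3(BJ)/def2-SVP, in electronic energy in the gas phase, raises the barrier, counted from the minimum at the reactant end of the path, by 1.4 kcal/mol. Going from B3LYP-D3(BJ)/def2-SVP to M06-2X/def2-TZVP//B3LYP-D3(BJ)/def2-SVP, in electronic energy in the gas phase, raises the barrier, counted from the minimum at the reactant end of the path, by 7.4 kcal/mol. Going from B3LYP-D3(BJ)/def2-SVP to ωB97M-V/def2-TZVP//B3LYP-D3(BJ)/def2-SVP, in electronic energy in the gas phase, raises the barrier, counted from the minimum at the reactant end of the path, by 6.4 kcal/mol.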